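`C[Si](C)(C)O[C:5]1=[C:1](Cl)[C@H:6]2CC[C@@H:3]1[C:2]2=[O:4]`

The bonds to look at are C6-C2 and C3-C2, in the reaction as drawn: `C[Si](C)(C)O[C:5]1=[C:1](Cl)[C@H:6]2CC[C@@H:3]1[C:2]2=[O:4]>>C[Si](C)(C)O[C:5]1=[CH:3]CC[CH:6]=[C:1]1Cl.[C-:2]#[O+:4]`. Both break, and no pair of atoms that stands apart in the ketone ends up joined. C2 is the one-carbon bridge of the ketone, tied to C3 and C6, and it carries O4. The remaining atoms make a six-membered ring of C3, C5, C1, C6 and two methylene carbons. C1 bears the chlorine, C5 bears the trimethylsilyloxy group, and the ring double bond runs between C1 and C5. With C2 gone from the ring, C6-C1 rises to a double bond, C5-C3 rises to a double bond and C1-C5 drops to a single bond. C2-O4 rises to a triple bond in carbon monoxide. The ring keeps its six atoms, and the chlorine and the silyl ether stay on neighbouring carbons.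

The step drawn here, read from left to right, is a cheletropic loss of carbon monoxide from a cyclic ketone to a diene.

Before planning around a step like this, I want answers to three questions. How high is the saddle point? Where do the two sides stand relative to each other? How far do those numbers differ from one level of theory to the next? The saddle point and the minima on both sides were optimised at B3LYP-D3(BJ)/def2-SVP, and every other level here is a single point on those structures.

Unless something else is named, an energy here is an electronic energy at B3LYP-D3(BJ)/def2-SVP in the gas phase and a barrier is counted from the reactant at its lowest located minimum. The climb to the saddle point comes out as a barrier of 34.9 kcal/mol in electronic energy above the reactant at its lowest located minimum at B3LYP-D3(BJ)/def2-SVP in the gas phase. With the ketone on one side and the diene and carbon monoxide apart on the other, the calculation arrives at a reaction energy of 12.0 kcal/mol in electronic energy between the separate, relaxed molecules of the two sides at B3LYP-D3(BJ)/def2-SVP in the gas phase.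

Now take those structures to M06-2X/6-31G(d), a different functional with a different basis set. Here the saddle point carries a barrier of 35.5 kcal/mol in electronic energy above the reactant at its lowest located minimum at M06-2X/6-31G(d)//B3LYP-D3(BJ)/def2-SVP in the gas phase. With B3LYP-D3(BJ)/def2-SVP as the reference, M06-2X/6-31G(d)//B3LYP-D3(BJ)/def2-SVP moves the barrier, counted from the reactant at its lowest located minimum, by no more than 0.6 kcal/mol, in electronic energy in the gas phase: the two values count as about the same. For the two sides, the calculation now arrives at a reaction energy of 9.2 kcal/mol in electronic energy between the separate, relaxed molecules of the two sides at M06-2X/6-31G(d)//B3LYP-D3(BJ)/def2-SVP in the gas phase.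

Next comes PBE0-D3(BJ)/def2-SVP, again on the same structures. The saddle point now carries a barrier of 42.1 kcal/mol in electronic energy above the reactant at its lowest located minimum at PBE0-D3(BJ)/def2-SVP//B3LYP-D3(BJ)/def2-SVP in the gas phase. The two sides come to a reaction energy of 22.9 kcal/mol in electronic energy between the separate, relaxed molecules of the two sides at PBE0-D3(BJ)/def2-SVP//B3LYP-D3(BJ)/def2-SVP in the gas phase. With B3LYP-D3(BJ)/def2-SVP as the reference, PBE0-D3(BJ)/def2-SVP//B3LYP-D3(BJ)/def2-SVP gives a barrier, counted from the reactant at its lowest located minimum, that is 7.2 kcal/mol higher, in electronic energy in the gas phase.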